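How high is the barrier of this step, when I keep finding several numbers for the same saddle point?

Let us start with the drawing, `Br[C:1]([CH:9]=[CH2:5])=[CH2:8].COC(OC)[CH:2]=[O:6]>>COC(OC)[C@@H:2]1[CH2:8][C:1](Br)=[CH:9][CH2:5][O:6]1`, and with the groups on the reacting atoms. C1 carries the bromine and sits between the methylene end C8 and C9, which leads on to the second methylene end, C5. C2 is the aldehyde carbon, doubly bonded to O6, and it carries the dimethoxymethyl group. Two new bonds form, C8-C2 and C5-O6. C2-O6, C8-C1 and C9-C5 each drop to a single bond, and C1-C9 rises to a double bond. The product is a six-membered ring with the bromine still on C1. The step drawn here, read from left to right, is a hetero-Diels-Alder reaction of a diene with a heterodienophile.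

What would one guess from the structures alone? The forecaster reasoned that an aldehyde would be a poor partner without an acid to activate it. It expected the carbonyl oxygen to be reluctant to give up its pi bond. The forecaster concluded that the barrier should be distinctly above that of a comparable carbon-only case. For the energy of the whole step it reasoned that two pi bonds would be traded for two sigma bonds. It expected the new carbon-oxygen sigma bond to repay the lost carbonyl pi bond only in part. It concluded that the step should be moderately rather than strongly downhill.

Now to the numbers. Energies are given in electronic energy at ωB97M-V/def2-TZVP//B3LYP-D3(BJ)/def2-SVP in the gas phase and a barrier is counted from the separated molecules, unless something else is named. For this saddle point the calculation arrives at a barrier of 20.6 kcal/mol at ωB97M-V/def2-TZVP//B3LYP-D3(BJ)/def2-SVP in the gas phase, in electronic energy, above the separated molecules. The blind forecast of 27.0 kcal/mol for the barrier in electronic energy above the separated molecules at ωB97M-V/def2-TZVP//B3LYP-D3(BJ)/def2-SVP in the gas phase turned out 6.4 kcal/mol too high.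

That is the bare electronic energy, the first of several kinds, so let us walk through the others one at a time. With zero-point energy included, the climb comes out as a barrier of 22.6 kcal/mol at ωB97M-V/def2-TZVP//B3LYP-D3(BJ)/def2-SVP in the gas phase, in electronic energy with zero-point energy, above the separated molecules. Enthalpy brings us to a barrier of 21.8 kcal/mol at ωB97M-V/def2-TZVP//B3LYP-D3(BJ)/def2-SVP in the gas phase, in enthalpy, above the separated molecules. The free energy of activation is the difference in free energy between the saddle point and the separated molecules. In free energy the calculation places the climb at a barrier of 36.3 kcal/mol at ωB97M-V/def2-TZVP//B3LYP-D3(BJ)/def2-SVP in the gas phase, in free energy (harmonic, 1 atm), above the separated molecules. The barrier, counted from the separated molecules, rises by 15.7 kcal/mol when free energy (harmonic, 1 atm) takes the place of electronic energy at B3LYP-D3(BJ)/def2-SVP in the gas phase. Treating the low modes after Grimme turns that into a barrier of 37.1 kcal/mol at ωB97M-V/def2-TZVP//B3LYP-D3(BJ)/def2-SVP in the gas phase, in free energy (low modes after Grimme, 1 atm), above the separated molecules. The other standard state takes the harmonic value to a barrier of 34.4 kcal/mol at ωB97M-V/def2-TZVP//B3LYP-D3(BJ)/def2-SVP in the gas phase, in free energy (harmonic, 1 M), above the separated molecules. With the low modes after Grimme on that same standard state, the climb stands at a barrier of 35.2 kcal/mol at ωB97M-V/def2-TZVP//B3LYP-D3(BJ)/def2-SVP in the gas phase, in free energy (low modes after Grimme, 1 M), above the separated molecules.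

So far the level stayed put. Now hold the geometries and change the level. With the saddle point and the minima on both sides kept as optimised at B3LYP-D3(BJ)/def2-SVP, the barrier in electronic energy above the separated molecules in the gas phase comes to 14.9 kcal/mol at B3LYP-D3(BJ)/def2-SVP, 23.2 kcal/mol at B3LYP/6-31G(d), 13.0 kcal/mol at PBE0-D3(BJ)/def2-SVP, 18.4 kcal/mol at ωB97X-D/def2-SVP and 20.6 kcal/mol at ωB97M-V/def2-TZVP. Set against the geometry's own level, from B3LYP-D3(BJ)/def2-SVP to B3LYP/6-31G(d)//B3LYP-D3(BJ)/def2-SVP the barrier, counted from the separated molecules, rises by 8.3 kcal/mol; both barriers are in electronic energy in the gas phase. Next, from B3LYP-D3(BJ)/def2-SVP to PBE0-D3(BJ)/def2-SVP//B3LYP-D3(BJ)/def2-SVP the barrier, counted from the separated molecules, falls by 1.9 kcal/mol; both barriers are in electronic energy in the gas phase. For the last of the three, from B3LYP-D3(BJ)/def2-SVP to ωB97X-D/def2-SVP//B3LYP-D3(BJ)/def2-SVP the barrier, counted from the separated molecules, rises by 3.5 kcal/mol; both barriers are in electronic energy in the gas phase.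

Now to where the step leads. The path ends at a reaction energy of -29.0 kcal/mol at ωB97M-V/def2-TZVP//B3LYP-D3(BJ)/def2-SVP in the gas phase, in electronic energy, between the minima at the two ends of the path. The geometry's own level has a reaction energy of -27.7 kcal/mol at B3LYP-D3(BJ)/def2-SVP in the gas phase, in electronic energy, between the minima at the two ends of the path. The separated molecules give a reaction energy of -32.7 kcal/mol at ωB97M-V/def2-TZVP//B3LYP-D3(BJ)/def2-SVP in the gas phase, in electronic energy, between the separate, relaxed molecules of the two sides. The blind forecast of -21.0 kcal/mol for the reaction energy in electronic energy between the separate, relaxed molecules of the two sides at ωB97M-V/def2-TZVP//B3LYP-D3(BJ)/def2-SVP in the gas phase turned out 11.7 kcal/mol too high.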